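The forecaster thought at once of a substitution at a ring carbon by an anion. Let us put the structures on the board before we go on with that reasoning. We have `[SH-:7]` and `C1CC[CH:3]([Br:6])C1`, and partner A is `[SH-:7]`, which bears S7, and partner B is `[Br:6][CH:3]1CCCC1`, which bears C3 and Br6. The ring of partner B has five members as drawn. C3 carries a hydrogen, the bromine and two ring carbons. S7-C3 forms and C3-Br6 breaks, and that gives `SC1CCCC1` and `[Br-]`.

Now the rest of the reasoning. The forecaster reasoned that the two ring carbons next to the reacting carbon would add some resistance to the attack. It reasoned that the five-membered ring should tolerate the flattening at that carbon. The forecaster judged the bromine to be an easily displaced leaving group, so the breaking bond was thought to be soft from the start. The sulfur anion was expected to stay a potent nucleophile in this medium. The forecaster argued that the medium would stabilise the spread-out charge of the transition state about as much as the charge of the anion in the complex, so the barrier should be moderate; that premise is mistaken, as a polar medium stabilises a localised charge more than a spread-out one. For the geometry the forecaster pictured a stretched bond to bromine and a sulfur contact still longer than its final length. The forecaster concluded that making and breaking would be balanced, so the saddle point should lie in the middle of the path.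

We turn to the calculation and begin with geometry. For the leaving group the path starts with C3-Br6 measuring 2.03 Å at the reactant end of the path, and the saddle point has C3-Br6 measuring 2.61 Å at the transition state. The forecast of 2.50 Å for C3-Br6 came out 0.11 Å too short, which counts as a hit. On the sulfur side the optimised saddle point has S7-C3 measuring 2.91 Å, and the path ends with S7-C3 measuring 1.84 Å at the product end of the path. For this distance, the blind forecast of 2.55 Å for S7-C3 at the transition state came out 0.36 Å too short.

Next we ask how far each bond has come, and for that we need a convention: bond orders are Wiberg bond orders in the IAO basis and charges are IAO charges, at B3LYP-D3(BJ)/ma-def2-SVP (with p functions on hydrogen). The saddle point shows an S7-C3 bond order of 0.25 at the transition state and a C3-Br6 bond order of 0.41. In terms of progress, S7-C3 stands at 26% of its change in bond order, and C3-Br6 stands at 55% of its change in bond order. Breaking thus runs ahead of making, so the two are less balanced than the forecaster guessed. Averaged, the two forming and breaking bonds have made 40% of their change in bond order on average. As to where the saddle point lies on the path, the blind forecast that the transition state would be central holds: this is a central transition state.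

What remains on our board is the height of the climb. A word on conventions: the level is ωB97M-V/def2-TZVP//B3LYP-D3(BJ)/ma-def2-SVP (with p functions on hydrogen) in a conductor-like polarizable continuum model of acetonitrile and the energies are given in enthalpy, unless something else is named; a barrier is counted from the complex of the two partners; the geometries were optimised in that medium too. Counted from the free partners, the computed profile has a barrier of 10.9 kcal/mol in electronic energy above the separated molecules at B3LYP-D3(BJ)/ma-def2-SVP (with p functions on hydrogen) in a conductor-like polarizable continuum model of acetonitrile. The end of the path lies at a reaction energy in enthalpy between the minima at the two ends of the path at ωB97M-V/def2-TZVP//B3LYP-D3(BJ)/ma-def2-SVP (with p functions on hydrogen) in a conductor-like polarizable continuum model of acetonitrile that comes to -27.4 kcal/mol. The calculation finds a barrier of 15.8 kcal/mol in enthalpy above the complex of the two partners at ωB97M-V/def2-TZVP//B3LYP-D3(BJ)/ma-def2-SVP (with p functions on hydrogen) in a conductor-like polarizable continuum model of acetonitrile. Against that number, the blind forecast of 17.0 kcal/mol for the barrier in enthalpy above the complex of the two partners at ωB97M-V/def2-TZVP//B3LYP-D3(BJ)/ma-def2-SVP (with p functions on hydrogen) in a conductor-like polarizable continuum model of acetonitrile came out 1.2 kcal/mol too high, which counts as a hit.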